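Take the bonds that have to be made in `C[C:2](C)=[C:3]=O.c1coc([C:7]#[CH:4])c1>>C[C:2]1(C)[C:3](=O)[C:7](c2ccco2)=[CH:4]1`: C2-C4 and C3-C7. The step drawn here, read from left to right, is a [2+2] cycloaddition of a ketene with an alkyne to a cyclobutenone.

What do you have on the left? One molecule is the ketene `CC(C)=C=O`, with its cumulated chain of carbon, carbon and oxygen. The other is `C#Cc1ccco1`, a furan ring that carries a terminal alkyne on the ring carbon next to the ring oxygen. And on the right? You have one molecule, `CC1(C)C=C(c2ccco2)C1=O`, built on a four-membered carbon ring with a carbonyl group in it.

Now, what stands at each reacting atom? C2 carries two methyl groups, and C3 carries the oxygen. C7 carries the furan ring, and C4 carries a hydrogen. Which ends meet? C2-C4 joins the ketene carbon with the two methyl groups to the hydrogen-bearing end of the alkyne. C3-C7 joins the carbonyl carbon to the alkyne carbon with the furan ring on it. And what is gone? No bond breaks outright on this drawing. C2-C3 drops to a single bond. C7-C4, a triple bond on the left, stands as a double bond on the right.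

For both reaction energies the reactant side's energy is taken off the product side's: a difference between the separate, relaxed molecules of the two sides; throughout this class two molecules become one; the geometries, the harmonic frequencies and the energies all come from one level, B3LYP-D3(BJ)/def2-SVP in the gas phase. For this step the calculation gives a reaction energy of -48.7 kcal/mol in electronic energy and of -44.8 kcal/mol with zero-point energy: its correction is +3.9 kcal/mol. Every vibration keeps some energy even at absolute zero, its zero-point energy; where two molecules join, part of their translation and rotation turns into new vibrations, which add to the product side's zero-point energy. Taking every class together, over 22,029 computed steps in which two molecules become one, none larger than 28 non-hydrogen atoms, +4.5 kcal/mol is the median correction, and from +3.4 kcal/mol to +5.6 kcal/mol lie four in five; where no class is known, add 4.5 kcal/mol to the electronic reaction energy and keep a margin of 1.1 kcal/mol. That margin comes from the classes counted, most of them cycloadditions, and holds less often outside them. Set apart as this class, 76 counted steps show a median correction of +4.0 kcal/mol, with +3.5 kcal/mol to +5.2 kcal/mol for four in five; this step lies inside that range. To estimate the reaction energy with zero-point energy of a further step of this class, add 4.0 kcal/mol to its electronic reaction energy and allow 1.2 kcal/mol, that range's farthest reach from its median; the two margins come from how far the corrections scatter; the error of the level itself is in neither. Worked on this step, the rule by the count of molecules gives -44.2 kcal/mol; computed: -44.8 kcal/mol; 0.6 kcal/mol apart, inside the count's margin of 1.1 kcal/mol. With the class known, -48.7 kcal/mol plus 4.0 kcal/mol comes to -44.7 kcal/mol, which leaves 0.1 kcal/mol to the computed -44.8 kcal/mol, inside the class's margin of 1.2 kcal/mol; the nearer estimate is the class's.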